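The reaction as drawn is `C1CC1[N+:7](=[CH2:2])[O-:1].O=[N+]([O-])/[CH:9]=[CH:8]/C(F)(F)F>>O=[N+]([O-])[C@@H:9]1[O:1][N:7](C2CC2)[CH2:2][C@H:8]1C(F)(F)F`. In `[CH2:2]=[N+:7]([O-:1])C1CC1`, N7 carries a cyclopropyl group and the formal positive charge, O1 carries the formal negative charge, and C2 is a methylene end joined to N7 by a double bond. In `O=[N+]([O-])/[CH:9]=[CH:8]/C(F)(F)F`, C8 and C9 are joined by a double bond; the nitro group sits on C9 and the trifluoromethyl group on C8. The new bonds are C2-C8 and O1-C9, and C2-N7 and C8-C9 each drop to a single bond. The product `O=[N+]([O-])[C@@H:9]1[O:1][N:7](C2CC2)[CH2:2][C@H:8]1C(F)(F)F` holds a five-membered ring of O1, N7, C2, C8 and C9.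

The step drawn here, read from left to right, is a 1,3-dipolar cycloaddition of a nitrone to an alkene.

The forecaster reasoned that the nitro and trifluoromethyl groups withdraw electron density from the alkene and shrink the orbital gap to the nitrone. The barrier should therefore sit under that of an unactivated alkene. The forecaster expected the trade of two pi bonds for two sigma bonds to release energy. It reasoned that the two groups on adjacent ring carbons and the lost conjugation of the nitro group would trim that gain.

To put numbers on this, unless something else is named, an energy here is an electronic energy at ωB97M-V/def2-TZVP on geometries from B3LYP-D3(BJ)/def2-SVP in the gas phase and a barrier is counted from the separated molecules. The saddle point stands at a 2.7 kcal/mol barrier at ωB97M-V/def2-TZVP//B3LYP-D3(BJ)/def2-SVP in the gas phase, in electronic energy, above the separated molecules. The blind forecast of 10.0 kcal/mol for the barrier in electronic energy above the separated molecules at ωB97M-V/def2-TZVP//B3LYP-D3(BJ)/def2-SVP in the gas phase lies 7.3 kcal/mol over the calculated value.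

The next question is which kind of energy is quoted. Zero-point energy brings a 4.2 kcal/mol barrier at ωB97M-V/def2-TZVP//B3LYP-D3(BJ)/def2-SVP in the gas phase, in electronic energy with zero-point energy, above the separated molecules. Passing to enthalpy yields a 3.7 kcal/mol barrier at ωB97M-V/def2-TZVP//B3LYP-D3(BJ)/def2-SVP in the gas phase, in enthalpy, above the separated molecules. Harmonic free energy then gives a 17.6 kcal/mol barrier at ωB97M-V/def2-TZVP//B3LYP-D3(BJ)/def2-SVP in the gas phase, in free energy (harmonic, 1 atm), above the separated molecules. The treatment of low modes after Grimme gives each vibration an entropy between that of a harmonic oscillator and that of a free rotor, closer to the rotor the softer the vibration, while zero-point energy and enthalpy stay harmonic. That treatment yields an 18.3 kcal/mol barrier at ωB97M-V/def2-TZVP//B3LYP-D3(BJ)/def2-SVP in the gas phase, in free energy (low modes after Grimme, 1 atm), above the separated molecules. The molar standard state, with harmonic vibrations, gives a 15.7 kcal/mol barrier at ωB97M-V/def2-TZVP//B3LYP-D3(BJ)/def2-SVP in the gas phase, in free energy (harmonic, 1 M), above the separated molecules. The same standard state with the Grimme treatment gives a 16.4 kcal/mol barrier at ωB97M-V/def2-TZVP//B3LYP-D3(BJ)/def2-SVP in the gas phase, in free energy (low modes after Grimme, 1 M), above the separated molecules.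

The count can also start elsewhere, at the complex that the two partners form. With that zero the saddle point stands at a 12.4 kcal/mol barrier at ωB97M-V/def2-TZVP//B3LYP-D3(BJ)/def2-SVP in the gas phase, in electronic energy, above the complex of the two partners. The Grimme free energy on the same zero comes to a 13.6 kcal/mol barrier at ωB97M-V/def2-TZVP//B3LYP-D3(BJ)/def2-SVP in the gas phase, in free energy (low modes after Grimme, 1 atm), above the complex of the two partners. The distance between the two zeros is available from the level of the geometries. Counted from the complex of the two partners the barrier in electronic energy at B3LYP-D3(BJ)/def2-SVP in the gas phase is 13.4 kcal/mol higher than counted from the separated molecules. Keep basis-set superposition in mind: with a double-zeta basis, partners that sit close use each other's basis functions, so the complex and the saddle point both come out a few kcal/mol too low relative to the separated molecules.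

Beyond the saddle point the path runs on to the closed five-membered ring. The path closes with a -25.3 kcal/mol reaction energy at ωB97M-V/def2-TZVP//B3LYP-D3(BJ)/def2-SVP in the gas phase, in electronic energy, between the minima at the two ends of the path. The level of the geometries returns a -18.5 kcal/mol reaction energy at B3LYP-D3(BJ)/def2-SVP in the gas phase, in electronic energy, between the minima at the two ends of the path. The calculation also holds a -41.9 kcal/mol reaction energy at ωB97M-V/def2-TZVP//B3LYP-D3(BJ)/def2-SVP in the gas phase, in electronic energy, between the separate, relaxed molecules of the two sides. The blind forecast of -31.0 kcal/mol for the reaction energy in electronic energy between the separate, relaxed molecules of the two sides at ωB97M-V/def2-TZVP//B3LYP-D3(BJ)/def2-SVP in the gas phase lies 10.9 kcal/mol over the calculated value.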